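`CC(=O)[C@H:2]1[N:4]([CH3:8])[CH2:6]1`

What barrier does the step below have in two kinds of calculation, where does it stand among the steps of its class, and what is to be allowed for on a next step of that class? C2 bears an acetyl group and N4 bears a methyl group, C8, and both atoms belong to the three-membered ring of the aziridine in `CC(=O)[C@H:2]1[N:4]([CH3:8])[CH2:6]1>>CC(=O)[C@H:2]([N:4]=[CH2:6])[CH3:8]`. What changes in this step is this: a carbon-carbon bond forms, a carbon-carbon bond breaks, a carbon-nitrogen bond breaks and a carbon-nitrogen single bond becomes a double bond; the class of this step holds steps that start from one molecule, taken from two public data sets and computed anew, that share one pattern of such changes with it. Membership goes by the changing bonds and by which of them share an atom, not by what else the molecule bears; the largest member has 10 non-hydrogen atoms. C2 also bears one hydrogen and is the stereocentre of the drawing. C6 is the ring methylene, with two hydrogens and no other substituent. The reactant and the product are neutral isomers, each with seven non-hydrogen atoms. The methyl group C8 leaves N4 and arrives on C2: C8-N4 breaks and C8-C2 forms. C2-C6 breaks in the same step, which opens the three-membered ring, and N4-C6 rises to a double bond. At the saddle point the reacting atoms form a ring of four atoms. The product, `[CH2:6]=[N:4][C@H:2]([CH3:8])C(C)=O`, is an open-chain imine: C2 now bears the methyl group C8 beside the acetyl group, and N4 carries the terminal methylene C6 through its new double bond. The geometries come from B3LYP-D3(BJ)/def2-SVP; the barriers, electronic energies in the gas phase, count from the minimum at the reactant end of the path. At B3LYP-D3(BJ)/def2-SVP this step's barrier is 92.9 kcal/mol, at ωB97M-V/def2-TZVP 89.9 kcal/mol: a move by -3.0 kcal/mol. The class's own record, 162 steps computed alike: a median move of +2.0 kcal/mol, eight of ten from -2.4 kcal/mol to +4.5 kcal/mol: this step lies under the lower end of that span. The class's median move, +2.0 kcal/mol, is smaller than the allowance, so it is the allowance that counts; take the barrier at B3LYP-D3(BJ)/def2-SVP of a next step computed alike and add the median of its class; the barrier at ωB97M-V/def2-TZVP should lie within 4.4 kcal/mol of that: eight of ten or more of the counted steps lay inside. This step's own barriers, 92.9 kcal/mol at B3LYP-D3(BJ)/def2-SVP and 89.9 kcal/mol at ωB97M-V/def2-TZVP, differ by 3.0 kcal/mol; adding the median gives 94.9 kcal/mol and leaves 5.0 kcal/mol: outside the allowance; here the barrier at B3LYP-D3(BJ)/def2-SVP taken as it is lies nearer than the sum. This step is itself among the 162 steps counted.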